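The question is which bonds change between the two sides of `C[C:10]1=[C:5](C(F)(F)F)[C@H:9]2[C:3](C(F)(F)F)=[CH:6][C@@H:7]1[C:1](=O)[O:11]2>>O=[C:1]=[O:11].C[c:10]1[cH:7][cH:6][c:3](C(F)(F)F)[cH:9][c:5]1C(F)(F)F`, and what the step comes to in energy.

On the left stands one molecule, `C[C:10]1=[C:5](C(F)(F)F)[C@@H:9]2[O:11][C:1](=O)[C@H:7]1[CH:6]=[C:3]2C(F)(F)F`. C7 and C9 are its two bridgehead carbons, and each carries one hydrogen. C9 holds O11 and stands between C3 and C5, each of which bears a trifluoromethyl group. C7 holds C1 and stands next to C10, which bears the methyl group, and next to C6, which bears a hydrogen. C1 carries a carbonyl oxygen and is singly bonded to O11, so C1 and O11 form a cyclic ester link across the two bridgeheads.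

As drawn, from left to right, this step is a retro-Diels-Alder loss of carbon dioxide from the bicyclic adduct of a 2-pyrone and an alkyne.

The right side holds two molecules. One is `O=[C:1]=[O:11]`, carbon dioxide, built from C1, O11 and the carbonyl oxygen. The other is `C[c:10]1[cH:7][cH:6][c:3](C(F)(F)F)[cH:9][c:5]1C(F)(F)F`, a benzene ring with the methyl group on C10 and trifluoromethyl groups on C5 and C3, where C5 stands ortho and C3 para to C10. Two bonds break: C7-C1 and C9-O11. No new bond joins atoms that were apart on the left: every bond on the right links atoms already bonded on the left. O11-C1 rises to a double bond. C7-C6, C7-C10, C3-C9 and C9-C5 gain double-bond character, and C6-C3 and C10-C5, double as drawn on the left, become ring bonds of the benzene ring.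

The geometries, the harmonic frequencies and the energies all come from one level, B3LYP-D3(BJ)/def2-SVP in the gas phase; the two reaction energies told here are taken between the separate, relaxed molecules of the two sides, as the product side's energy less the reactant side's; the class is one in which one molecule becomes two. The correction of this step is -2.3 kcal/mol: its reaction energy is -46.3 kcal/mol in electronic energy and -48.6 kcal/mol with zero-point energy. Splitting one molecule into two turns some vibrations into free motion; each vibration holds zero-point energy even at absolute zero, and the product side carries less of that energy. Over all 8,144 computed steps in which one molecule becomes two, whatever their class, none larger than 24 non-hydrogen atoms, the correction has a median of -3.8 kcal/mol, and four in five lie between -5.0 kcal/mol and -2.4 kcal/mol; a step of an unknown class can go by this: take 3.8 kcal/mol off its electronic reaction energy, give or take 1.4 kcal/mol. Within the class, over 367 counted steps, the correction has its median at -2.1 kcal/mol; -2.4 kcal/mol to -1.6 kcal/mol holds four of five; the step told here stands inside that range. The reaction energy with zero-point energy of a further step of this class is estimated by its electronic reaction energy less 2.1 kcal/mol, the margin being 0.5 kcal/mol, as far as that range reaches from the median; it is the correction's spread that the margin measures: how accurate the reaction energy is at this level is another matter. On this step the coarser rule gives -50.1 kcal/mol against -48.6 kcal/mol computed: 1.5 kcal/mol apart, outside the coarser rule's margin of 1.4 kcal/mol. The class's rule yields -46.3 kcal/mol less 2.1 kcal/mol, that is -48.4 kcal/mol, and leaves 0.2 kcal/mol to the computed -48.6 kcal/mol: inside the class's margin of 0.5 kcal/mol; here the class's rule comes nearer.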